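In `CN(C)C(=O)[C@H:2]1[CH2:7][C:5](=O)[O:1]1>>CN(C)C(=O)[CH:2]=[O:1].O=[C:5]=[CH2:7]` two bonds have to break, C7-C2 and O1-C5, while C7-C5 rises to a double bond and C2-O1 rises to a double bond. The step drawn here, read from left to right, is a [2+2] cycloreversion of a beta-lactone to a ketene and a carbonyl compound. The reactant, `CN(C)C(=O)[C@H:2]1[CH2:7][C:5](=O)[O:1]1`, is one molecule built on a four-membered ring of O1, C2, C7 and C5. O1 is the ring oxygen, bonded to C2 and to C5. C5 is the carbonyl carbon of the lactone, and it carries an exocyclic oxygen by a double bond; that oxygen bears no label. C7 is a methylene carbon with two hydrogens, bonded to C2 and to C5. C2 is a stereocentre, and its four substituents are O1, C7, one hydrogen and the carbonyl carbon of a dimethylamide group. The amide group thus stands on the ring carbon next to the ring oxygen and across the ring from C5. The two bonds that break are opposite sides of the ring: C7-C2 joins the methylene carbon to the amide-bearing carbon, and O1-C5 joins the ring oxygen to the lactone carbonyl carbon. Their cleavage gives two molecules. One is `CN(C)C(=O)[CH:2]=[O:1]`, in which C2 is an aldehyde carbon with a double bond to O1, still bearing its hydrogen and the dimethylamide group, which passes over intact; the stereocentre at C2 is gone in this product. The other is the ketene `[CH2:7]=[C:5]=O`, in which the methylene end C7 has a double bond to C5, and C5 keeps its double bond to the exocyclic oxygen. On geometries from B3LYP-D3(BJ)/def2-SVP throughout: electronic energies in the gas phase, with barriers from the reactant at its lowest located minimum. 55.5 kcal/mol at B3LYP-D3(BJ)/def2-SVP, 59.8 kcal/mol at ωB97M-V/def2-TZVP: this step's barrier moves by +4.3 kcal/mol between the two. The class's own record, 161 steps computed alike: a median move of +5.4 kcal/mol, eight of ten from +3.5 kcal/mol to +7.9 kcal/mol: this step lies inside that span. For a next step of this class computed alike: add the class's median to the barrier at B3LYP-D3(BJ)/def2-SVP and allow for 2.5 kcal/mol: so near the sum came to the barrier at ωB97M-V/def2-TZVP in eight of ten or more of these steps. On this step itself 55.5 kcal/mol with the median added gives 60.9 kcal/mol, 1.1 kcal/mol from the 59.8 kcal/mol at ωB97M-V/def2-TZVP: within that allowance.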